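The case under discussion joins `CC=[N+]=[N-]` and `CC1=CC(=O)OC1=O` into the bicyclic product `C[C@H]1N=N[C@]2(C)C(=O)OC(=O)[C@H]12`; with the reacting atoms labelled, the change is `C[CH:7]=[N+:1]=[N-:3].C[C:9]1=[CH:8]C(=O)OC1=O>>C[C@H:7]1[N:1]=[N:3][C@:9]2(C)C(=O)OC(=O)[C@H:8]12`. The drawn structures already say a good deal about the surroundings of these atoms. In the diazo partner, C7 carries a methyl group and one hydrogen and is doubly bonded to N1, which bears the formal positive charge; N3, at the end of the chain, bears the formal negative charge. In the cyclic anhydride, C9 and C8 are the two carbons of the ring double bond. C9 carries a methyl group and C8 a hydrogen, and each of them is attached to one of the two carbonyl carbons, which are in turn linked through the ring oxygen.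

Two bonds form: C7-C8 is a new bond between the substituted carbon of the diazo partner and the hydrogen-bearing alkene carbon, and N3-C9 is a new bond between the terminal nitrogen and the methyl-bearing alkene carbon. As drawn, C7-N1 drops to a single bond and C8-C9 drops to a single bond. The product keeps a nitrogen-nitrogen double bond inside a new ring, fused to the anhydride ring along the bond between C8 and C9. The reacting atoms C7, N1, N3, C9 and C8 form a ring of five atoms at the transition state.

Three questions remain open once the drawing has been read. Where along the path does the transition state lie? Do the bond changes come in one stage or in several? And how high is the barrier?

Two conventions are needed for what comes next. For the energies, barriers are counted from the complex of the two partners; unless something else is named they are given in electronic energy, in the gas phase, at B3LYP-D3(BJ)/def2-SVP. For the electronic descriptors, the bond orders are of Wiberg's kind, in the IAO basis and the charges are IAO charges.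

The path is best entered near the reactant end, where the matter of interest is how the two pairs of atoms that are to be joined stand to each other: at 3% of the stretch of the path in which the bonds change the electronic energy at B3LYP-D3(BJ)/def2-SVP in the gas phase is 4.4 kcal/mol above the complex of the two partners, with C7-C8 at 2.66 Å (bond order 0.07), N3-C9 at 2.68 Å (0.05).

On the question of stages, the computed path is unambiguous: along the path the bonds change in one stage. The position of the saddle point is then located directly, as the transition state comes at 39% of the stretch of the path in which the bonds change, and judged by how far the bond changes have come, the transition state is early.

The next thing to inspect is the pair of new bonds just beyond the saddle point, together with the energy there: at 48% of the stretch of the path in which the bonds change the electronic energy at B3LYP-D3(BJ)/def2-SVP in the gas phase is 10.6 kcal/mol above the complex of the two partners, with C7-C8 at 2.04 Å (bond order 0.52), N3-C9 at 2.25 Å (0.35). Each new bond also has its own marker of progress. For the carbon-carbon bond, C7-C8 reaches half of its change at 46% of the stretch of the path in which the bonds change; for the nitrogen-carbon bond, N3-C9 reaches half of its change at 60% of that stretch.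

What remains is the height of the barrier itself. On the surface on which the path was traced, the calculation gives a barrier of 11.8 kcal/mol in electronic energy above the complex of the two partners at B3LYP-D3(BJ)/def2-SVP in the gas phase. Re-evaluating the energy on the same geometries yields a barrier of 12.9 kcal/mol in electronic energy above the complex of the two partners at ωB97M-V/def2-TZVP//B3LYP-D3(BJ)/def2-SVP in the gas phase.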